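`C/[N:5]=[C:1](\O)[C:4](=[O:8])[NH:9]O`

A methyl group sits on N5, a hydroxyl group sits on C1, a hydrogen and a hydroxyl group sit on N9, and C4 carries the carbonyl oxygen O8: `C/[N:5]=[C:1](\O)[C:4](=[O:8])[NH:9]O>>C[N:5]([C:1](O)=[C:4]=[O:8])[NH:9]O`. The bonds that change in this step: a nitrogen-nitrogen bond forms, a carbon-nitrogen bond breaks, a carbon-carbon single bond becomes a double bond and a carbon-nitrogen double bond becomes a single bond; the members of its class, steps that start from one molecule, drawn from a public data set and recomputed here, share this pattern. For the class it counts which bonds change and which of them share an atom, nothing else in the molecule; no member has more than 9 non-hydrogen atoms.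

What is the reactant? It is a hydroxamic acid: N9, with its hydrogen and its hydroxyl group, is joined to the carbonyl carbon C4. C4 is also bonded to C1, the carbon of an imidic acid unit, which holds a hydroxyl group and is double-bonded to N5. The drawn reactant is an open chain and has no ring.

Which bonds change, and between which atoms? N9 is attached to C4 in the reactant and to N5 in the product. The N9-C4 bond breaks and the new N9-N5 bond forms. The C4-C1 bond rises to a double bond, and the C1-N5 bond drops to a single bond.

What do the reacting atoms make at the saddle point? Four of the five labelled atoms form a ring there, and the other labelled atom lies outside it.

What is new in the product? It is a ketene: C4 now bears two atoms, C1 and O8, each by a double bond. C1 bears its hydroxyl group, N5 and C4. N5 bears three single bonds, to the methyl group, to C1 and to N9.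

In this class one molecule passes through the saddle point; its barriers here are measured from the minimum at the reactant end of the path, at B3LYP-D3(BJ)/def2-SVP, on that level's own geometries and harmonic frequencies, the gas ideal at 1 atm, 298.15 K. To reach a free energy of activation the electronic barrier is corrected for zero-point energy, for thermal enthalpy and, through minus the temperature times its change, for entropy. This step's barrier: 98.5 kcal/mol in electronic energy, 97.6 kcal/mol in free energy; the correction is -0.9 kcal/mol. -1.5 kcal/mol is the median correction over 56 of the class's steps, and -2.5 kcal/mol to -0.6 kcal/mol holds four in five of them; the step told here lies inside that range. To estimate a further step of this class, take 1.5 kcal/mol off its electronic barrier and expect to be within 1.0 kcal/mol, as for at least four in five counted steps. Checked on this step itself: 97.0 kcal/mol from the rule, 97.6 kcal/mol from the calculation, a distance of 0.6 kcal/mol, inside the margin.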